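Let us put the step on the board: `N#Cc1ccc([N:4]=[N+:5]=[N-:3])cc1.C[C:8](CC#N)=[CH2:9]>>C[C@:8]1(CC#N)[N:4](c2ccc(C#N)cc2)[N:5]=[N:3][CH2:9]1`.

Start with the azide. N4 carries an aryl ring with a cyano group para to it, N5 stands in the middle of the chain with its formal plus charge, and N3 is the terminal nitrogen with its formal minus charge. Now the alkene. C8 bears a methyl group and a cyanomethyl group, and C9 is a methylene end with hydrogens alone on it. Reading across to the product, we see two bonds form, N4-C8 and N3-C9. In the product C8-C9 drops to a single bond, and N4-N5 drops to a single bond. The step drawn here, read from left to right, is a 1,3-dipolar cycloaddition of an azide to an alkene.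

At the saddle point the reacting atoms, N4, N5, N3, C9 and C8, form a ring of five atoms. The saddle point and the minima on both sides were optimised at B3LYP-D3(BJ)/def2-SVP, and every other level we take up is a single point on those geometries. How high does the saddle point stand at the level of those geometries? What does each of the other levels give for the very same saddle point, and what for the reaction energy? How far does each barrier lie from the one at the geometry's own level?

From here on, unless the sentence names something else, read every energy as electronic energy at B3LYP-D3(BJ)/def2-SVP in the gas phase and every barrier as measured from the separated molecules. The calculation finds a 12.3 kcal/mol barrier above the separated molecules, in electronic energy at B3LYP-D3(BJ)/def2-SVP in the gas phase. We write beside it a 22.8 kcal/mol barrier above the separated molecules, in electronic energy at B3LYP/def2-SVP//B3LYP-D3(BJ)/def2-SVP in the gas phase. Now comes one functional with two basis sets. The first entry is a 15.8 kcal/mol barrier above the separated molecules, in electronic energy at M06-2X/6-31G(d)//B3LYP-D3(BJ)/def2-SVP in the gas phase. The second is a 21.8 kcal/mol barrier above the separated molecules, in electronic energy at M06-2X/def2-TZVP//B3LYP-D3(BJ)/def2-SVP in the gas phase. The next single point brings a 17.5 kcal/mol barrier above the separated molecules, in electronic energy at ωB97X-D/6-311+G(d,p)//B3LYP-D3(BJ)/def2-SVP in the gas phase. Last on the board comes a 19.0 kcal/mol barrier above the separated molecules, in electronic energy at ωB97M-V/def2-TZVP//B3LYP-D3(BJ)/def2-SVP in the gas phase.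

Now the reaction energies, in the same order. For the two sides of the step, we start from a -25.6 kcal/mol reaction energy between the separate, relaxed molecules of the two sides, in electronic energy at B3LYP-D3(BJ)/def2-SVP in the gas phase. Beside it stands a -16.4 kcal/mol reaction energy between the separate, relaxed molecules of the two sides, in electronic energy at B3LYP/def2-SVP//B3LYP-D3(BJ)/def2-SVP in the gas phase. The next entry is a -32.6 kcal/mol reaction energy between the separate, relaxed molecules of the two sides, in electronic energy at M06-2X/6-31G(d)//B3LYP-D3(BJ)/def2-SVP in the gas phase. Its partner is a -24.8 kcal/mol reaction energy between the separate, relaxed molecules of the two sides, in electronic energy at M06-2X/def2-TZVP//B3LYP-D3(BJ)/def2-SVP in the gas phase. Then we write a -29.8 kcal/mol reaction energy between the separate, relaxed molecules of the two sides, in electronic energy at ωB97X-D/6-311+G(d,p)//B3LYP-D3(BJ)/def2-SVP in the gas phase. The final entry is a -28.3 kcal/mol reaction energy between the separate, relaxed molecules of the two sides, in electronic energy at ωB97M-V/def2-TZVP//B3LYP-D3(BJ)/def2-SVP in the gas phase.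

Back to the barriers, and to how far each one lies from the reference. We take the dispersion term on its own to begin with. At B3LYP-D3(BJ)/def2-SVP, in electronic energy, the D3(BJ) dispersion term lowers the barrier, counted from the separated molecules, by 10.5 kcal/mol. Then we go through the single points in the same order. Take the first entry of the pair: with B3LYP-D3(BJ)/def2-SVP as the reference, M06-2X/6-31G(d)//B3LYP-D3(BJ)/def2-SVP gives a barrier, counted from the separated molecules, that is 3.5 kcal/mol higher, in electronic energy in the gas phase. For its partner, with B3LYP-D3(BJ)/def2-SVP as the reference, M06-2X/def2-TZVP//B3LYP-D3(BJ)/def2-SVP gives a barrier, counted from the separated molecules, that is 9.5 kcal/mol higher, in electronic energy in the gas phase. On the next line, with B3LYP-D3(BJ)/def2-SVP as the reference, ωB97X-D/6-311+G(d,p)//B3LYP-D3(BJ)/def2-SVP gives a barrier, counted from the separated molecules, that is 5.2 kcal/mol higher, in electronic energy in the gas phase. And for the final line, with B3LYP-D3(BJ)/def2-SVP as the reference, ωB97M-V/def2-TZVP//B3LYP-D3(BJ)/def2-SVP gives a barrier, counted from the separated molecules, that is 6.7 kcal/mol higher, in electronic energy in the gas phase.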